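In `[H]/[N:1]=[CH:7]/NC(=O)NC>>CNC(=O)N[C-:7]=[NH2+:1]`, N1-H7 has to be made and C7-H7 has to be broken. The steps of one class all share one pattern of changing bonds between the same elements; in this step a hydrogen-nitrogen bond forms and a carbon-hydrogen bond breaks; the members are steps that start from one molecule, taken from two public data sets and computed anew. Membership goes by the changing bonds and by which of them share an atom, not by what else the molecule bears; the largest member has 9 non-hydrogen atoms. The reactant is an open chain with a urea core: a carbonyl carbon bears a double-bonded oxygen and two nitrogens. One of those nitrogens carries a hydrogen and a methyl group. The other carries a hydrogen and is joined to C7, a carbon near the end of the chain. C7 bears H7 and is double-bonded to N1, the terminal nitrogen, which carries one hydrogen of its own. The reactant has no formal charge anywhere as drawn. C7 and N1 are directly bonded, and H7 moves from the one atom to the other. At the saddle point N1, C7 and H7 form a ring of three atoms. New in the product are the N1-H7 bond and a pair of formal charges. N1 now bears two hydrogens and a formal positive charge. C7 bears no hydrogen, is bonded to the urea nitrogen and N1, and carries a formal negative charge. Both barriers are electronic energies in the gas phase, counted from the minimum at the reactant end of the path, on geometries from B3LYP-D3(BJ)/def2-SVP. From B3LYP/def2-SVP to B3LYP-D3(BJ)/def2-SVP this step's barrier goes from 82.2 kcal/mol to 82.5 kcal/mol: by +0.3 kcal/mol. For that change the class's median is -0.2 kcal/mol over 223 steps computed alike; eight of ten lie between -0.6 kcal/mol and +0.2 kcal/mol; this step lies over the upper end of that span. In the median the class hardly moves, by -0.2 kcal/mol: what matters is the allowance; what carries over to a next step computed alike is the barrier at B3LYP/def2-SVP plus the class's median, with an allowance of 0.4 kcal/mol, as an estimate of the barrier at B3LYP-D3(BJ)/def2-SVP: it held in eight of ten or more of these steps. With nothing added this step's barriers at B3LYP/def2-SVP and at B3LYP-D3(BJ)/def2-SVP lie 0.3 kcal/mol apart; once the median is added the distance is 0.5 kcal/mol (the sum: 82.0 kcal/mol): outside the allowance; for this one step adding the median widens the miss. The 223 steps counted include this step.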